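Which bonds change in this step, and how high is its barrier?

Good question; let us read it from the drawing of the step: `O=[N+]([O-])c1cccc([C:2]#[N+:3][N-:6][C:7](c2ccccc2)=[O:5])c1>>O=[N+]([O-])c1cccc(-[c:2]2[o:5][c:7](-c3ccccc3)[n:6][n:3]2)c1`. The step drawn here, read from left to right, is a ring closure of an N-acyl nitrile imine to a 1,3,4-oxadiazole.

Start with the groups on the reacting atoms. C2 carries a phenyl ring, and that ring bears a nitro group meta to C2. C2 is joined by a triple bond to N3, which has a formal positive charge. N3 is bonded to N6, which has a formal negative charge. N6 is bonded to C7, and C7 carries another phenyl ring, with no substituent, and a double bond to O5. The reactant therefore holds an open chain of five atoms, C2, N3, N6, C7 and O5, with a ring of six carbons on C2 and another on C7. None of the five bears a hydrogen. Reactant and product are isomers: nothing is lost and nothing is added.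

The two ends of the chain are C2 and O5, and one bond forms between them: C2-O5 closes the chain. The other changes are changes of order along the chain. C2-N3, drawn triple, drops to a double bond. N6-C7, drawn single, rises to a double bond. C7-O5, drawn double, drops to a single bond.

The product has a new five-membered ring of two carbons, two nitrogens and one oxygen. In it, O5 is bonded to both C2 and C7, C2 still bears the nitrophenyl group, and C7 still bears the phenyl group.

Electronic energies in the gas phase, barriers from the reactant at its lowest located minimum; both levels on geometries from B3LYP-D3(BJ)/def2-SVP. -1.4 kcal/mol: by so much this step's barrier moves from B3LYP-D3(BJ)/def2-SVP, 6.2 kcal/mol, to ωB97M-V/def2-TZVP, 4.8 kcal/mol. Over 49 steps of the class, computed alike, that change has a median of -1.4 kcal/mol; its middle eight tenths run from -2.2 kcal/mol to -1.3 kcal/mol: this step lies inside that span. A next step of this class computed alike: its barrier at B3LYP-D3(BJ)/def2-SVP plus the class's median, give or take 0.8 kcal/mol, is what to expect at ωB97M-V/def2-TZVP: it held in eight of ten or more of these steps. For this step the sum is 4.8 kcal/mol and the barrier at ωB97M-V/def2-TZVP 4.8 kcal/mol: 0.0 kcal/mol apart, within the allowance; taken as it is, the barrier at B3LYP-D3(BJ)/def2-SVP misses that at ωB97M-V/def2-TZVP by 1.4 kcal/mol; this step is one of the 49 steps counted.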